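What happens, bond by bond, when this open chain closes up into two rings?

Let us start at the reactant end of the path, where the chain is open and every bond stands as drawn: `C/[CH:2]=[CH:3]/COC/[CH:1]=[CH:9]/[CH:6]=[CH:8]/Cl`. Walk along it from the methyl end. The methyl group sits on C2, and C2 is double-bonded to C3. From C3 a tether runs through a methylene group, an oxygen atom and a second methylene group to C1. C1 is double-bonded to C9, C9 is singly bonded to C6, and C6 is double-bonded to C8, which carries the chlorine atom. So the chain has the double bond between C2 and C3 on one side of the tether, and on the other side two double bonds joined through C9-C6.

The whole change as drawn is `C/[CH:2]=[CH:3]/COC/[CH:1]=[CH:9]/[CH:6]=[CH:8]/Cl>>C[C@@H:2]1[C@H:3]2COC[C@H:1]2[CH:9]=[CH:6][C@H:8]1Cl`.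

As drawn, from left to right, this step is an intramolecular Diels-Alder reaction.

Now compare the two sides atom by atom. Two bonds form, C1-C3 and C8-C2. The product holds a six-membered ring of carbon atoms, fused to a five-membered ring that contains the oxygen atom. In it, C2 carries the methyl group and is bonded to C3 and C8, and C8 keeps the chlorine atom. C9-C6 rises to a double bond. C1-C9 drops to a single bond, C6-C8 drops to a single bond, and C3-C2 drops to a single bond.

To follow this along the path, we need a word on conventions: what follows is electronic energy at B3LYP-D3(BJ)/def2-SVP in the gas phase, with each barrier counted from the minimum at the reactant end of the path, wherever nothing else is named. Likewise, by bond order is meant the Wiberg bond order in the IAO basis, by charge the IAO charge.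

Two pairs of atoms carry the story, C1 with C3 and C8 with C2, so keep your eye on them. 24% of the way along the stretch of the path in which the bonds change, the electronic energy at B3LYP-D3(BJ)/def2-SVP in the gas phase lies 15.4 kcal/mol above the minimum at the reactant end of the path; C1-C3 measures 2.42 Å (bond order 0.14), C8-C2 measures 2.53 Å (0.13).

Now to the top of the climb. Where does the transition state lie? The transition state comes at 44% of the stretch of the path in which the bonds change. The ring fusion at that saddle point is cis.

How high does it stand? The calculation puts the climb at a barrier of 19.6 kcal/mol at B3LYP-D3(BJ)/def2-SVP in the gas phase, in electronic energy, above the minimum at the reactant end of the path, and beside it stands a barrier of 24.7 kcal/mol at ωB97M-V/def2-TZVP//B3LYP-D3(BJ)/def2-SVP in the gas phase, in electronic energy, above the minimum at the reactant end of the path.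

How far have the two new bonds come at that saddle point? At the transition state the two forming bonds stand, on average, at 35% of their change in bond order; under 40% counts as early and over 60% as late, so it is early; the per cent of the stretch measures something else, the place on the way. The path runs in one stage.

Look once again at the atoms of C1-C3 and C8-C2. 51% of the way along the stretch of the path in which the bonds change, the electronic energy at B3LYP-D3(BJ)/def2-SVP in the gas phase lies 18.8 kcal/mol above the minimum at the reactant end of the path; C1-C3 measures 2.13 Å (bond order 0.46), C8-C2 measures 2.23 Å (0.44).

At 51% of that stretch the path is not yet at its end: the energy there lies 57.1 kcal/mol above the minimum at the product end of the path. For the whole step, the calculation gives a -38.3 kcal/mol reaction energy at B3LYP-D3(BJ)/def2-SVP in the gas phase, in electronic energy, between the minima at the two ends of the path.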